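`Cc1cc(-c2c(F)c(F)c(F)c(F)c2F)c[n:2][c:4]1[N:5]=[N+:8]=[N-:9]`

Let us start with what stands on the board. N2 is the nitrogen of a pyridine ring, and its neighbour C4 carries the azide group, with N5 bonded to C4 and N9 at the open end. The other ring neighbour of C4 carries a methyl group, and a pentafluorophenyl group sits on the ring carbon two atoms away from N2. We write the reaction as drawn: `Cc1cc(-c2c(F)c(F)c(F)c(F)c2F)c[n:2][c:4]1[N:5]=[N+:8]=[N-:9]>>Cc1cc(-c2c(F)c(F)c(F)c(F)c2F)c[n:2]2[c:4]1[n:5][n:8][n:9]2`. As drawn, from left to right, this step is an azide-tetrazole ring closure. The bond N2-N9 forms. The drawn product has a five-membered ring fused to the six-membered ring.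

How hard should this closure be? The forecaster reasoned that the pentafluorophenyl group would pull density from the ring and make N2 a poorer nucleophile. It reasoned that the methyl group would partly offset this. The forecaster reasoned that bending the azide toward N2 would carry no large distortion penalty. These points should give a barrier nudged upward by the aryl group. The forecaster reasoned that the azide and tetrazole forms would lie close in energy. It expected the aryl group to disfavour the more polar tetrazole, and it concluded that the step would run slightly downhill.

What we need now is an energy for the climb. Here the level is ωB97M-V/def2-TZVP//B3LYP-D3(BJ)/def2-SVP in the gas phase, energies are told in electronic energy and a barrier is measured from the reactant at its lowest located minimum, save where something else is named. For the closure, the calculation gives a barrier of 19.9 kcal/mol at ωB97M-V/def2-TZVP//B3LYP-D3(BJ)/def2-SVP in the gas phase, in electronic energy, above the reactant at its lowest located minimum. The blind forecast of 24.0 kcal/mol for the barrier in electronic energy above the reactant at its lowest located minimum at ωB97M-V/def2-TZVP//B3LYP-D3(BJ)/def2-SVP in the gas phase came out 4.1 kcal/mol too high.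

Now we change the method. Level after level on the same structures (the saddle point and the minima on both sides, from B3LYP-D3(BJ)/def2-SVP), the barrier in electronic energy above the reactant at its lowest located minimum in the gas phase reads 20.3 kcal/mol at B3LYP-D3(BJ)/def2-SVP, 17.5 kcal/mol at B3LYP-D3(BJ)/6-31G(d), 23.4 kcal/mol at M06-2X/def2-TZVP and 19.9 kcal/mol at ωB97M-V/def2-TZVP. We hold two of these against the level that made the geometries. On one side, set against B3LYP-D3(BJ)/def2-SVP, B3LYP-D3(BJ)/6-31G(d)//B3LYP-D3(BJ)/def2-SVP lowers the barrier, counted from the reactant at its lowest located minimum, by 2.8 kcal/mol; both barriers are in electronic energy in the gas phase. On the other side, set against B3LYP-D3(BJ)/def2-SVP, M06-2X/def2-TZVP//B3LYP-D3(BJ)/def2-SVP raises the barrier, counted from the reactant at its lowest located minimum, by 3.1 kcal/mol; both barriers are in electronic energy in the gas phase.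

Last, we surround the molecule with a continuum, in two media and with two models. Here the barrier, counted from the reactant at its lowest located minimum, falls by 1.1 kcal/mol on the way from the gas phase into a conductor-like polarizable continuum model of acetonitrile, at B3LYP-D3(BJ)/def2-SVP, in electronic energy, and the barrier, counted from the reactant at its lowest located minimum, falls by 1.8 kcal/mol on the way from the gas phase into the SMD (solvation model based on density) continuum model of acetonitrile, at B3LYP-D3(BJ)/def2-SVP, in electronic energy. In the second medium, the barrier, counted from the reactant at its lowest located minimum, falls by 1.1 kcal/mol on the way from the gas phase into the SMD (solvation model based on density) continuum model of toluene, at B3LYP-D3(BJ)/def2-SVP, in electronic energy, while the barrier, counted from the reactant at its lowest located minimum, moves by 0.5 kcal/mol on the way from the gas phase into a conductor-like polarizable continuum model of toluene, at B3LYP-D3(BJ)/def2-SVP, in electronic energy: the two values count as about the same.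

Where does the step lead? The path ends with a -4.3 kcal/mol reaction energy at ωB97M-V/def2-TZVP//B3LYP-D3(BJ)/def2-SVP in the gas phase, in electronic energy, between the minima at the two ends of the path. The closure has a -4.2 kcal/mol reaction energy at ωB97M-V/def2-TZVP//B3LYP-D3(BJ)/def2-SVP in the gas phase, in electronic energy, between the reactant and the product, each at its lowest located minimum. The geometry's own level has a 1.7 kcal/mol reaction energy at B3LYP-D3(BJ)/def2-SVP in the gas phase, in electronic energy, between the minima at the two ends of the path. The blind forecast of -2.0 kcal/mol for the reaction energy in electronic energy between the reactant and the product, each at its lowest located minimum at ωB97M-V/def2-TZVP//B3LYP-D3(BJ)/def2-SVP in the gas phase came out 2.2 kcal/mol too high.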